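Three bonds change in `[CH:4]#[CH:3].C[B:2](Cl)[Cl:5]>>C[B:2](Cl)/[CH:4]=[CH:3]\[Cl:5]`: C4-B2 forms, C3-Cl5 forms, and B2-Cl5 breaks. On the left, B2 carries a methyl group and two chlorine atoms; on the right, it carries the methyl group, one chlorine atom and C4. Cl5 thus passes from B2 to C3, the other carbon of the alkyne. C4-C3 is drawn triple on the left and double on the right, and each of these two carbons keeps its hydrogen. The step drawn here, read from left to right, is a haloboration of an alkyne, boron and the halogen adding to one side over four centres.

How high does the saddle point between these structures stand? And which number is meant by "the barrier", when one saddle point can be quoted in several kinds of energy, at several levels and in several media? The level is ωB97M-V/def2-TZVP//B3LYP-D3(BJ)/def2-SVP in the gas phase and the energies are given in electronic energy, unless something else is named; a barrier is counted from the separated molecules. On this convention, the saddle point carries a barrier in electronic energy above the separated molecules at ωB97M-V/def2-TZVP//B3LYP-D3(BJ)/def2-SVP in the gas phase that comes to 20.0 kcal/mol.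

The first term to bring in is zero-point energy. Zero-point energy is the vibrational energy that a molecule keeps even in its lowest quantum state. The saddle point then carries a barrier in electronic energy with zero-point energy above the separated molecules at ωB97M-V/def2-TZVP//B3LYP-D3(BJ)/def2-SVP in the gas phase that comes to 21.1 kcal/mol. Enthalpy comes next, with a barrier in enthalpy above the separated molecules at ωB97M-V/def2-TZVP//B3LYP-D3(BJ)/def2-SVP in the gas phase that comes to 20.0 kcal/mol. Going from electronic energy to enthalpy at B3LYP-D3(BJ)/def2-SVP in the gas phase moves the barrier, counted from the separated molecules, by 0.0 kcal/mol, which counts as about the same.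

Free energy is the next kind, and the calculation arrives at a barrier in free energy (harmonic, 1 atm) above the separated molecules at ωB97M-V/def2-TZVP//B3LYP-D3(BJ)/def2-SVP in the gas phase that comes to 31.8 kcal/mol. Going from electronic energy to free energy (harmonic, 1 atm) at B3LYP-D3(BJ)/def2-SVP in the gas phase raises the barrier, counted from the separated molecules, by 11.8 kcal/mol. What does the treatment of low modes change? The calculation places here a barrier in free energy (low modes after Grimme, 1 atm) above the separated molecules at ωB97M-V/def2-TZVP//B3LYP-D3(BJ)/def2-SVP in the gas phase that comes to 31.6 kcal/mol. Going from electronic energy to free energy (low modes after Grimme, 1 atm) at B3LYP-D3(BJ)/def2-SVP in the gas phase raises the barrier, counted from the separated molecules, by 11.6 kcal/mol. And the standard state? Changing it gives a barrier in free energy (harmonic, 1 M) above the separated molecules at ωB97M-V/def2-TZVP//B3LYP-D3(BJ)/def2-SVP in the gas phase that comes to 29.9 kcal/mol. Going from electronic energy to free energy (harmonic, 1 M) at B3LYP-D3(BJ)/def2-SVP in the gas phase raises the barrier, counted from the separated molecules, by 9.9 kcal/mol. With both choices made, the step has a barrier in free energy (low modes after Grimme, 1 M) above the separated molecules at ωB97M-V/def2-TZVP//B3LYP-D3(BJ)/def2-SVP in the gas phase that comes to 29.7 kcal/mol. Going from electronic energy to free energy (low modes after Grimme, 1 M) at B3LYP-D3(BJ)/def2-SVP in the gas phase raises the barrier, counted from the separated molecules, by 9.7 kcal/mol.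

The electronic method and the basis set are the next things to vary, with the atoms held where the optimisation left them. Keeping the structures of the saddle point and of the minima on both sides as B3LYP-D3(BJ)/def2-SVP gave them, the barrier in electronic energy above the separated molecules in the gas phase is 16.7 kcal/mol at B3LYP-D3(BJ)/def2-SVP, 14.8 kcal/mol at B3LYP-D3(BJ)/6-31G(d), 19.6 kcal/mol at B3LYP-D3(BJ)/def2-TZVP, 15.6 kcal/mol at PBE0-D3(BJ)/def2-TZVP and 20.0 kcal/mol at ωB97M-V/def2-TZVP. Each change of level can also be stated as a shift against the level of the geometries. In electronic energy in the gas phase, the change from B3LYP-D3(BJ)/def2-SVP to B3LYP-D3(BJ)/6-31G(d)//B3LYP-D3(BJ)/def2-SVP lowers the barrier, counted from the separated molecules, by 1.9 kcal/mol. Likewise, in electronic energy in the gas phase, the change from B3LYP-D3(BJ)/def2-SVP to B3LYP-D3(BJ)/def2-TZVP//B3LYP-D3(BJ)/def2-SVP raises the barrier, counted from the separated molecules, by 2.9 kcal/mol. In the same way, in electronic energy in the gas phase, the change from B3LYP-D3(BJ)/def2-SVP to PBE0-D3(BJ)/def2-TZVP//B3LYP-D3(BJ)/def2-SVP lowers the barrier, counted from the separated molecules, by 1.1 kcal/mol.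

What does a surrounding continuum do to the saddle point? Four treatments are at hand, two for each of two solvents. Going from the gas phase to a conductor-like polarizable continuum model of acetonitrile at B3LYP-D3(BJ)/def2-SVP, in electronic energy, lowers the barrier, counted from the separated molecules, by 2.6 kcal/mol. Similarly, going from the gas phase to the SMD (solvation model based on density) continuum model of acetonitrile at B3LYP-D3(BJ)/def2-SVP, in electronic energy, lowers the barrier, counted from the separated molecules, by 3.3 kcal/mol. For the other solvent, going from the gas phase to a conductor-like polarizable continuum model of toluene at B3LYP-D3(BJ)/def2-SVP, in electronic energy, lowers the barrier, counted from the separated molecules, by 1.3 kcal/mol. Similarly, going from the gas phase to the SMD (solvation model based on density) continuum model of toluene at B3LYP-D3(BJ)/def2-SVP, in electronic energy, lowers the barrier, counted from the separated molecules, by 1.9 kcal/mol.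

Beyond the saddle point, the path runs on to the product. The step has a reaction energy of -18.0 kcal/mol in electronic energy between the minima at the two ends of the path at B3LYP-D3(BJ)/def2-SVP in the gas phase. It also has a reaction energy of -14.8 kcal/mol in electronic energy between the minima at the two ends of the path at ωB97M-V/def2-TZVP//B3LYP-D3(BJ)/def2-SVP in the gas phase.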